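Two small molecules, and the forecaster thought at once of a four-membered ring of reacting atoms. I write the step down before I follow that thought: `N=[C:1]=[CH2:5].O=[CH2:3]>>[H]/N=[CH:1]/[CH2:5][CH:3]=O`. The reactants are `N=[C:1]=[CH2:5]` and `O=[CH2:3]`. The product is one molecule, `[H]/N=[CH:1]/[CH2:5][CH:3]=O`.

I read the drawings. C5-C3 forms. C1-H3 forms. C3-H3 breaks. C1, C5, C3 and H3 make a ring of four atoms at the transition state. The drawings also tell me that C1-C5 drops from a double to a single bond.

Now the forecast, step by step. The forecaster reasoned that C1 would be the electron-poor site of its molecule and that C5 would be the nucleophilic one. It reasoned that C3 should attract C5. It thought that H3 could then be handed to C1 with the character of a hydride. To the forecaster the polarities of the two partners should suit each other.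

On the height of the barrier, the forecaster argued that orbital overlap in a four-membered ring should be poor. It expected this to weigh against the suited polarities and against a product that should be the stabler side. It assumed that formaldehyde would bring no helping substituent.

On the lengths, the forecaster pictured a hydrogen caught between its two carbons. It expected C3-H3 to be stretched and C1-H3 to be somewhat longer than that.

On the position, the forecaster judged that making and breaking of bonds would be roughly balanced. It expected the energy released to be moderate, and it concluded that the transition state would be central.

I commit to that picture and turn to the calculation. Geometry comes before anything else. The saddle point shows C1-H3 at 1.77 Å and C5-C3 at 1.67 Å and C3-H3 at 1.26 Å at the transition state.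

Next I ask how much bonding stands behind these lengths. A word on terms: by bond order is meant the Wiberg bond order in the IAO basis, by charge the IAO charge, at B3LYP-D3(BJ)/def2-SVP on the data set's geometries. The calculation gives C5-C3 with a bond order of 0.76 at the transition state and C1-H3 with a bond order of 0.19. For the breaking bond it gives C3-H3 with a bond order of 0.64. On how far each has come: C5-C3 has made 77% of its change in bond order, and C1-H3 has made 21% of its change in bond order. For the third bond, C3-H3 has made 30% of its change in bond order. Over all three, on average the three forming and breaking bonds stand at 43% of their change in bond order.

What do the charges in the ring look like? The calculation puts -0.35 e on C5 and 0.30 e on C1. It puts 0.00 e on H3.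

Now I need energies. The convention: energies are given in electronic energy at B3LYP-D3/TZVP in the gas phase, unless something else is named, and a barrier is counted from the separate reactants, each as the data set optimised it on its own. The energies are the RGD1 data set's own, at B3LYP-D3/TZVP; the set assigned the saddle point to this reaction with a trained classifier and reports no path followed from it at a DFT level; bond orders and charges are ours, at B3LYP-D3(BJ)/def2-SVP on the data set's geometries. The calculation gives a 43.7 kcal/mol barrier in electronic energy at B3LYP-D3/TZVP in the gas phase (above the separate reactants, each as the data set optimised it on its own). For the two sides it gives a reaction energy of -28.8 kcal/mol in electronic energy at B3LYP-D3/TZVP in the gas phase (between the molecules of the two sides, each as the data set optimised it on its own). The way back has a 72.5 kcal/mol reverse barrier in electronic energy at B3LYP-D3/TZVP in the gas phase (above the product as the data set optimised it on its own).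

Now the verdicts, one at a time. On the barrier: the blind forecast of 38.0 kcal/mol for the barrier in electronic energy at B3LYP-D3/TZVP in the gas phase (above the separate reactants, each as the data set optimised it on its own) came out 5.7 kcal/mol too low. On the forming bond to hydrogen: the blind forecast of 1.45 Å for C1-H3 at the transition state came out 0.32 Å too short. On the breaking bond to hydrogen: the forecast of 1.35 Å for C3-H3 came out 0.09 Å too long, which counts as a hit. On the position: the blind forecast that the transition state would be central holds: the transition state is central.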